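Start with the bonds that form and break in this step: `[Pd+:6]<-1([c:2]2cc3c(n(CC#C)cc3CN(C)C)nc2)(<-[P:3](C)(C)C)(<-[CH2:5]=[CH:4]1C#N)<-[P:1](C)(C)C>>[Pd+:6]1(<-[P:3](C)(C)C)(<-[c:2]2([CH2:5][C@@H:4]1C#N)cc1c(n(cc1CN(C)C)CC#C)nc2)<-[P:1](C)(C)C`. In the drawing C2-C5 forms while Pd6-C5 breaks and Pd6-C2 loosens. The drawing shows an insertion of an alkene into a bond between cationic palladium and an aryl carbon. What sits on the metal? The ligands on Pd6 at the start include two trimethylphosphine ligands. The metal also holds the aryl carbon C2, part of a pyridine ring fused to a pyrrole ring, and the alkene C4-C5, with a nitrile on C4. Behind both energies and geometries stands OrbMol v2 (a neural network potential). The system is a cation with one charge, computed without a counterion. At the start C2 stands across Pd6 from P3, at the end C4 from P1; rearranged forms were not examined. At the start the alkene already lies in the plane of the other ligands, and the cost of turning it from an upright form is not counted. At the end C2 still fills a site on Pd6, and the drawing gives this looser hold as an arrow.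

The forecaster was given the drawing, the kind of step, the method and a note on the starting form, and no number. The forecaster saw C2 lying next to the alkene, with the phosphines beside each other, and judged that the step needed no prior rearrangement and little reorganisation. It sent the aryl group to the unsubstituted carbon C5 and left the metal on C4, for C5 seemed the electrophilic end of an electron-poor alkene, and this path kept the nitrile away from the migrating ring. A cationic metal and an acceptor alkene promised fairly easy migration, and the strongly donating phosphine opposite C2 seemed to weaken the aryl's hold, though releasing the tightly back-bonded alkene was thought to cost something, which led it to a moderate barrier. It reasoned that the propargyl and amine arms were spectators, while the pyridine-like ring made the aryl a slightly poorer migrating group. At the finish it pictured a cation held only by a side-on contact from the ipso carbon, where a sigma bond replaced the pi bond but a modest alkyl donor and a poorly filled site limited the energy released. It placed the top early to central, with the metal keeping contact with the migrating carbon.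

Now for the calculation. How far does the new bond travel? C2-C5 is 2.58 Å at the outset, 2.09 Å at the top and 1.52 Å at the finish. For C2-C5 in the transition state the guess came to 2.05 Å, 0.04 Å too short. And the bond from the metal to the aryl carbon? At the outset Pd6-C2 is 2.06 Å, at the top 2.13 Å. The guess of 2.12 Å for Pd6-C2 at the saddle turned out 0.01 Å too short. What about the metal and the alkene? Pd6-C5 is 2.38 Å at the outset, 2.35 Å at the top and 2.71 Å at the finish. Pd6-C4 is 2.16 Å at the top and 2.08 Å at the finish. C4-C5 reads 1.41 Å at the top, against 1.36 Å at the outset and 1.52 Å at the finish. Pd6-P1 runs from 2.30 Å through 2.33 Å at the top to 2.39 Å. OrbMol v2 approximates ωB97M-V/def2-TZVPD; a small network taught at that level on like steps corrected its electronic energies. Pd6-P3 is 2.41 Å at the outset, 2.34 Å at the top and 2.26 Å at the finish. The measure is gas-phase electronic energy, from the first minimum, where nothing else is named. What does the step cost? It asks for a climb of 2.6 kcal/mol in electronic energy to the saddle point. A single starting conformer underlies the barrier. The forecast of 15.0 kcal/mol for the barrier in electronic energy lay 12.4 kcal/mol too high. Where does it finish? The second minimum sits 28.8 kcal/mol below the first in electronic energy. The guess of -12.0 kcal/mol for end minus start in electronic energy came out 16.8 kcal/mol too high. You also get a free energy barrier of 2.6 kcal/mol at 298 K and one atmosphere (low modes treated after Grimme). In free energy at 298 K, the end minus the start is -27.3 kcal/mol. The thermal terms stem from the uncorrected potential. The finish faces a barrier that comes to 31.4 kcal/mol in electronic energy for the way back. In one direction, forward or back, the barrier is near the error of the method. Just this step of the cycle was calculated.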